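Start with the two partners as drawn. The diene `Br[C:3]([CH:6]=[CH2:1])=[CH2:2]` is a chain of four carbons with two double bonds, C2 to C3 and C6 to C1, and the bromine is bonded to C3, an inner carbon. So C2 is the diene end right next to the bromine-bearing carbon, while C1 is joined to C6 and stands two bonds away from C3. Each of these ends is a plain methylene end. The aldehyde `CC(C)[CH:7]=[O:8]` has an isopropyl group on the carbonyl carbon C7, and O8 is double-bonded to that carbon.

The fork lies in how the carbonyl is laid across the two diene ends. On the meta paths C2-C7 and C1-O8 form, giving `CC(C)[C@H:7]1[CH2:2][C:3](Br)=[CH:6][CH2:1][O:8]1`. On the para paths C1-C7 and C2-O8 form, giving `CC(C)[C@H:7]1[CH2:1][CH:6]=[C:3](Br)[CH2:2][O:8]1`. Either way the reacting atoms form a ring of six atoms at the transition state. In the same step C3-C6 rises to a double bond, while C2-C3, C1-C6 and C7-O8 each drop to a single bond. Each of the two connections comes in an exo and an endo form, which makes four paths: exo meta, exo para, endo para and endo meta.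

From the structures the forecaster reasoned that the carbonyl would be polarized, with C7 as its electrophilic end and O8 as its nucleophilic end. It reasoned that the regiochemistry would be set by where the diene was most nucleophilic. The forecaster thought that the bromine would donate a little through its lone pairs and enrich C2. The forecaster expected that joining C7 to C2 would give the meta paths the edge over the para paths. The forecaster reasoned that the isopropyl group would offer the diene no helpful contact in the endo form and would only cost energy there. The forecaster expected that exo would lie below endo in both series, with the regiochemical preference slightly the stronger of the two. The forecaster expected that the barriers would rise from exo meta through endo meta and exo para to endo para.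

The level is ωB97M-V/def2-TZVP//B3LYP-D3(BJ)/def2-SVP in the gas phase and the energies are given in electronic energy, unless something else is named; a barrier is counted from the separated molecules. The four barriers: the blind forecast that the barriers would rise in the order the exo meta path, the endo meta path, the exo para path and the endo para path does not hold: in rising order of the barrier in electronic energy above the separated molecules at ωB97M-V/def2-TZVP//B3LYP-D3(BJ)/def2-SVP in the gas phase: the endo meta path, 24.9 kcal/mol; the exo meta path, 26.6 kcal/mol, and the endo para path, 27.0 kcal/mol, about the same; the exo para path, 28.7 kcal/mol.

What do the four transition states look like? Bond orders are Wiberg bond orders in the IAO basis and charges are IAO charges, at B3LYP-D3(BJ)/def2-SVP. For the meta ring the optimised structures have 2.05 Å for C2-C7 and 2.04 Å for C1-O8 at the transition state of the exo meta path, and 2.07 Å for C2-C7 and 2.00 Å for C1-O8 at the transition state of the endo meta path. On the para side the forming bonds come to 2.07 Å for C1-C7 and 2.00 Å for C2-O8 at the transition state of the exo para path, and 2.06 Å for C1-C7 and 1.99 Å for C2-O8 at the transition state of the endo para path. The transition state is central in all four paths.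

Now the charges on the two carbons that are bonding to each other. In the meta ring the new carbon-carbon bond joins C2 with a charge of -0.30 e at the transition state of the exo meta path to C7 with a charge of 0.17 e. Its partner of the other shape joins C2 with a charge of -0.31 e at the transition state of the endo meta path to C7 with a charge of 0.18 e. In the para ring that bond joins C1 with a charge of -0.29 e at the transition state of the exo para path to C7 with a charge of 0.16 e. The remaining para structure joins C1 with a charge of -0.29 e at the transition state of the endo para path to C7 with a charge of 0.17 e.

The products come next, the two meta rings and the two para rings. In rising order of the reaction energy in electronic energy between the separate, relaxed molecules of the two sides at ωB97M-V/def2-TZVP//B3LYP-D3(BJ)/def2-SVP in the gas phase: the endo meta path, -28.5 kcal/mol, and the exo meta path, -28.5 kcal/mol, and the endo para path, -28.1 kcal/mol, and the exo para path, -28.1 kcal/mol, about the same.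

Each path also carries a second barrier figure. One is a barrier of 21.4 kcal/mol in electronic energy above the separated molecules at B3LYP-D3(BJ)/def2-SVP in the gas phase on the exo meta path. Beside it stands a barrier of 23.5 kcal/mol in electronic energy above the separated molecules at B3LYP-D3(BJ)/def2-SVP in the gas phase on the exo para path. The third is a barrier of 21.8 kcal/mol in electronic energy above the separated molecules at B3LYP-D3(BJ)/def2-SVP in the gas phase on the endo para path. The fourth is a barrier of 19.5 kcal/mol in electronic energy above the separated molecules at B3LYP-D3(BJ)/def2-SVP in the gas phase on the endo meta path.

Back to the main barriers, the four paths span a range of 3.8 kcal/mol between the lowest and the highest value of the barrier in electronic energy above the separated molecules at ωB97M-V/def2-TZVP//B3LYP-D3(BJ)/def2-SVP in the gas phase in the series. Within the endo pair, the barrier in electronic energy above the separated molecules at ωB97M-V/def2-TZVP//B3LYP-D3(BJ)/def2-SVP in the gas phase of the endo meta path lies 2.1 kcal/mol below that of the endo para path. Across connection and shape at once, the barrier in electronic energy above the separated molecules at ωB97M-V/def2-TZVP//B3LYP-D3(BJ)/def2-SVP in the gas phase of the endo meta path lies 3.8 kcal/mol below that of the exo para path. On shape within the meta pair, the endo meta path is favoured over the exo meta path, of the paths computed, and the barrier in electronic energy above the separated molecules at ωB97M-V/def2-TZVP//B3LYP-D3(BJ)/def2-SVP in the gas phase of the exo meta path lies 1.7 kcal/mol above that of the endo meta path.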